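Student: My notes quote several barriers for one saddle point, so which number is the barrier?

Tutor: Start with the groups on the reacting atoms in `Br[C:9]#[N+:2][O-:7].C1C[CH:6]=[C:3](C2OCCO2)C1>>Br[C:9]1=[N:2][O:7][C@@:3]2(C3OCCO3)CCC[C@@H:6]12`. C9 carries bromine and is bonded to N2, which bears a formal positive charge, while O7 on the other side of N2 bears a formal negative charge. C3 carries a ring with two oxygen atoms, and its neighbour C6 carries one hydrogen; both stand in a five-membered carbon ring. Two bonds form, C9-C6 and O7-C3, while C9-N2 drops to a double bond and C6-C3 drops to a single bond.

The step drawn here, read from left to right, is a 1,3-dipolar cycloaddition of a nitrile oxide to an alkene.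

Two questions are open. How high is the climb to the saddle point, and what becomes of that height as each term joins the energy?

Unless something else is named, barriers are counted from the separated molecules and given in electronic energy, in the gas phase, at ωB97M-V/def2-TZVP//B3LYP-D3(BJ)/def2-SVP. On that count the step faces a 7.8 kcal/mol barrier in electronic energy above the separated molecules at ωB97M-V/def2-TZVP//B3LYP-D3(BJ)/def2-SVP in the gas phase. Every number from here on belongs to this same saddle point.

Zero-point energy is the vibrational energy that a molecule keeps even in its lowest state. Once it is counted, the calculation gives an 8.4 kcal/mol barrier in electronic energy with zero-point energy above the separated molecules at ωB97M-V/def2-TZVP//B3LYP-D3(BJ)/def2-SVP in the gas phase. The barrier, counted from the separated molecules, moves by 0.6 kcal/mol when electronic energy with zero-point energy takes the place of electronic energy at B3LYP-D3(BJ)/def2-SVP in the gas phase: the two values count as about the same.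

Enthalpy comes next, and the step shows a 7.7 kcal/mol barrier in enthalpy above the separated molecules at ωB97M-V/def2-TZVP//B3LYP-D3(BJ)/def2-SVP in the gas phase. The barrier, counted from the separated molecules, moves by 0.1 kcal/mol when enthalpy takes the place of electronic energy at B3LYP-D3(BJ)/def2-SVP in the gas phase: the two values count as about the same.

What happens at free energy? Here the step has a 20.8 kcal/mol barrier in free energy (harmonic, 1 atm) above the separated molecules at ωB97M-V/def2-TZVP//B3LYP-D3(BJ)/def2-SVP in the gas phase. The barrier, counted from the separated molecules, rises by 13.0 kcal/mol when free energy (harmonic, 1 atm) takes the place of electronic energy at B3LYP-D3(BJ)/def2-SVP in the gas phase.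

How does the treatment of the low modes enter? The step now stands at a 20.9 kcal/mol barrier in free energy (low modes after Grimme, 1 atm) above the separated molecules at ωB97M-V/def2-TZVP//B3LYP-D3(BJ)/def2-SVP in the gas phase. The barrier, counted from the separated molecules, rises by 13.1 kcal/mol when free energy (low modes after Grimme, 1 atm) takes the place of electronic energy at B3LYP-D3(BJ)/def2-SVP in the gas phase.

And the standard state? With the harmonic treatment, the switch leads to an 18.9 kcal/mol barrier in free energy (harmonic, 1 M) above the separated molecules at ωB97M-V/def2-TZVP//B3LYP-D3(BJ)/def2-SVP in the gas phase. The barrier, counted from the separated molecules, rises by 11.1 kcal/mol when free energy (harmonic, 1 M) takes the place of electronic energy at B3LYP-D3(BJ)/def2-SVP in the gas phase. With the low modes treated after Grimme, the same switch leads to a 19.0 kcal/mol barrier in free energy (low modes after Grimme, 1 M) above the separated molecules at ωB97M-V/def2-TZVP//B3LYP-D3(BJ)/def2-SVP in the gas phase. The barrier, counted from the separated molecules, rises by 11.2 kcal/mol when free energy (low modes after Grimme, 1 M) takes the place of electronic energy at B3LYP-D3(BJ)/def2-SVP in the gas phase.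

Where does the step lead?

The path ends with a -50.5 kcal/mol reaction energy in electronic energy between the minima at the two ends of the path at B3LYP-D3(BJ)/def2-SVP in the gas phase.

The step has a -59.8 kcal/mol reaction energy in electronic energy between the minima at the two ends of the path at ωB97M-V/def2-TZVP//B3LYP-D3(BJ)/def2-SVP in the gas phase.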